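How far does the barrier of this step move between two kinds of calculation, and what do I allow for on the next step like it?

Start with the drawing, and with what sits at the reacting atoms: `Cl[C:8]#[N+:1][O-:2].CCN(C)[C:9]#[N:6]>>CCN(C)[c:9]1[o:2][n:1][c:8](Cl)[n:6]1`.

As drawn, from left to right, this step is a 1,3-dipolar cycloaddition of a nitrile oxide to a nitrile.

Take the nitrile oxide, `Cl[C:8]#[N+:1][O-:2]`, on its own. Its atoms run in a line of bonds from a chlorine through C8 and N1 to O2. C8 carries that chlorine and, besides it, only its triple bond to N1. N1 bears the formal positive charge, and O2, at the end of the line, bears the formal negative charge.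

Now the nitrile, `CCN(C)[C:9]#[N:6]`. C9 carries an amino nitrogen, and that nitrogen bears one ethyl and one methyl group. C9 is triple-bonded to N6, which stands at the end of the molecule and carries nothing else. No hydrogen sits on C8, N1, O2, C9 or N6.

Next, pair the ends of the two molecules. The carbon end of the nitrile oxide meets the nitrogen end of the nitrile, and C8-N6 forms as a new bond. The oxygen end meets the carbon that bears the amino group, and O2-C9 forms as a new bond. Nothing leaves, and N1 and O2 stay joined to each other. C8-N1 drops to a double bond, and N6-C9 drops to a double bond.

What is new in the product, `CCN(C)[c:9]1[o:2][n:1][c:8](Cl)[n:6]1`, is a ring of five atoms, closed by those two new bonds, and the formal charges are gone. In that ring C8 bears the chlorine and C9 bears the amino group.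

Counted from the separated molecules: electronic energies, gas phase, geometries from B3LYP-D3(BJ)/def2-SVP throughout.

-4.7 kcal/mol: by so much this step's barrier moves from B3LYP/def2-SVP, 9.7 kcal/mol, to B3LYP-D3(BJ)/def2-SVP, 5.0 kcal/mol.

Eight of ten of the 63 steps of its class computed alike show a move between -5.7 kcal/mol and -4.2 kcal/mol, with a median of -4.9 kcal/mol: this step lies inside that span.

The barrier at B3LYP/def2-SVP with the class's median added came within 0.8 kcal/mol of the barrier at B3LYP-D3(BJ)/def2-SVP in eight of ten or more of these steps: allow for as much on a next step of the class.

For this step too the sum came within the allowance: 4.8 kcal/mol, 0.2 kcal/mol from its barrier at B3LYP-D3(BJ)/def2-SVP; with nothing added the two barriers lie 4.7 kcal/mol apart; this step is one of the 63 steps counted.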